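The first thought starts from this drawing: `C=C/[CH:2]=[N+:1](\C)[CH2-:6].C/[CH:8]=[CH:7]\OC(F)(F)F>>C=C[C@H:2]1[N:1](C)[CH2:6][C@@H:7](OC(F)(F)F)[C@H:8]1C`. The forecaster reasoned that the two ends of the three-atom unit would differ from each other. As drawn, from left to right, this step is a 1,3-dipolar cycloaddition of an azomethine ylide to an alkene. Partner A is `C=C/[CH:2]=[N+:1](/[CH2-:6])C`, which bears N1, C2 and C6, and partner B is `C/[CH:8]=[CH:7]\OC(F)(F)F`, which bears C7 and C8.

What can be read off the drawing alone? C2 carries a vinyl group and C6 is a bare methylene end, with N1 between them bearing a methyl group. The nitrogen has the formal positive charge and C6 the formal negative one. C7 carries the oxygen of the trifluoromethoxy group, and C8 carries a methyl group. Two bonds form, C2-C8 and C6-C7, and the product holds a five-membered ring of N1, C2, C8, C7 and C6. C2-N1 drops to a single bond, and so does C8-C7.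

Which end would give up electrons more readily? The forecaster reasoned that the vinyl group would delocalize charge and make C2 less nucleophilic. It reasoned that the bare methylene end C6 would carry the larger share of the donor orbital. And which carbon of partner B would accept them? To the forecaster, the oxygen lone pair would push density onto C8, although the trifluoromethyl group would blunt that push. The forecaster concluded that C7 would be the best acceptor carbon. Matching C6 with C7 should make C6-C7 the shorter of the two contacts at the transition state. C2-C8 should stay noticeably longer, on a weaker electronic match between two substituted carbons.

How high would the climb be? The forecaster judged partner A a reactive donor and partner B a modestly activated alkene. It reasoned that the vinyl group would raise the barrier somewhat above that of an unstabilized ylide. And where on the path would the transition state lie? With the new bonds still long and the ring unformed, it should come early.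

Now the calculation, beginning with the plainest question: how many stages does the path contain? The path has a single stage. Before any height can be read, one has to know how it is counted. The level is ωB97M-V/def2-TZVP//B3LYP-D3(BJ)/def2-SVP in the gas phase, the energies are given in electronic energy and a barrier is counted from the complex of the two partners, unless something else is named. The transition state computed for this step is the endo one; the exo one lies lower in energy. How high, then, is the climb from that complex? The calculation gives a barrier that comes to 8.3 kcal/mol above the complex of the two partners, in electronic energy at ωB97M-V/def2-TZVP//B3LYP-D3(BJ)/def2-SVP in the gas phase. The blind forecast of 13.0 kcal/mol for the barrier in electronic energy above the complex of the two partners at ωB97M-V/def2-TZVP//B3LYP-D3(BJ)/def2-SVP in the gas phase lies 4.7 kcal/mol over the calculated value.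

Where does the path end? It closes with a -61.9 kcal/mol reaction energy between the minima at the two ends of the path, in electronic energy at ωB97M-V/def2-TZVP//B3LYP-D3(BJ)/def2-SVP in the gas phase.

What does it cost to distort each partner on the way up? The electronic distortion energy of partner A at B3LYP-D3(BJ)/def2-SVP in the gas phase, 6.7 kcal/mol, is smaller than that of partner B, 8.3 kcal/mol. And what holds the two distorted partners to each other there? The computed answer is an electronic interaction energy of -16.6 kcal/mol between the two distorted partners at the transition state at B3LYP-D3(BJ)/def2-SVP in the gas phase.

Where do the frontier orbitals stand? Partner A brings the HOMO of partner A at -4.2 eV at B3LYP-D3(BJ)/def2-SVP and the LUMO of partner A at -0.9 eV at B3LYP-D3(BJ)/def2-SVP. Partner B brings the HOMO of partner B at -7.0 eV at B3LYP-D3(BJ)/def2-SVP and the LUMO of partner B at 0.2 eV at B3LYP-D3(BJ)/def2-SVP. What separates them across the two partners? The gap from the HOMO of partner B to the LUMO of partner A at B3LYP-D3(BJ)/def2-SVP, 6.1 eV, is larger than the gap from the HOMO of partner A to the LUMO of partner B at B3LYP-D3(BJ)/def2-SVP, 4.3 eV.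

That leaves the geometry, and the distance across each new bond has to be known. The optimised structure shows C2-C8 measuring 2.58 Å at the transition state. The forecast of 2.45 Å for C2-C8 is 0.13 Å shorter than the calculated value and counts as a hit. Across the other new bond it shows C6-C7 measuring 2.27 Å. The forecast of 2.20 Å for C6-C7 is 0.07 Å shorter than the calculated value and counts as a hit. A distance needs a reference, so what do the same two bonds measure once the ring is complete? The calculation has C2-C8 measuring 1.55 Å at the product end of the path and C6-C7 measuring 1.54 Å.

One more measure is needed. Charges are IAO charges and bond orders are Wiberg bond orders in the IAO basis, at B3LYP-D3(BJ)/def2-SVP. How far have the two new bonds come? They stand as C2-C8 with a bond order of 0.22 at the transition state and C6-C7 with a bond order of 0.31. And the bonds that the partners bring with them? These stand as C2-N1 with a bond order of 1.27, C8-C7 with a bond order of 1.59 and N1-C6 with a bond order of 1.31. How much of the whole change do the new bonds represent at that point? C2-C8 has made 21% of its change in bond order, and C6-C7 has made 30% of its change in bond order. The two forming bonds have made 26% of their change in bond order on average. Where does that put the transition state on the path? The blind forecast that the transition state would be early holds: this is an early transition state.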